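`CC[N:8](O)[CH:9]=O.C[CH3:4]`

The bonds to make and break are named by the atom labels C4, C9 and N8 in the drawn reaction `CC[N:8](O)[CH:9]=O.C[CH3:4]>>C[CH2:4][CH:9]=O.CC[NH:8]O`, and by H4, a hydrogen that starts on C4. In this step, as in every member of its class, a carbon-carbon bond forms, a hydrogen-nitrogen bond forms, a carbon-hydrogen bond breaks and a carbon-nitrogen bond breaks; the members are steps that start from two molecules, all from a public data set and recomputed here. The sorting looks at the changing bonds and at which of them share an atom, at nothing beyond in the molecules; the members hold up to 10 non-hydrogen atoms.

One reactant, `CC[N:8](O)[CH:9]=O`, is a formamide: its nitrogen N8 carries an ethyl group, a hydroxyl group and the formyl carbon C9, and C9 carries one hydrogen and a double-bonded oxygen. The other, `C[CH3:4]`, is ethane, and C4 is one of its two methyl carbons, bearing H4, two other hydrogens and the second methyl carbon. Neither reactant holds a ring, and neither has a formal charge as drawn. At C9, the amide bond N8-C9 breaks and C4-C9 forms. At H4, H4-C4 breaks and N8-H4 forms. At the saddle point these reacting atoms, C4, C9, N8 and H4, form a ring of four atoms. New in the products are propanal, `C[CH2:4][CH:9]=O`, whose formyl carbon C9 now bears C4 and with it an ethyl group, and the hydroxylamine `CC[NH:8]O`, whose nitrogen N8 now bears the former H4 in place of the formyl group.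

Counted from the separated molecules: electronic energies, gas phase, geometries from B3LYP-D3(BJ)/def2-SVP throughout. 75.7 kcal/mol at M06-2X/def2-TZVP, 75.5 kcal/mol at ωB97M-V/def2-TZVP: this step's barrier moves by -0.2 kcal/mol between the two. For that change the class's median is 0.0 kcal/mol over 130 steps computed alike; eight of ten lie between -0.9 kcal/mol and +0.5 kcal/mol; this step lies inside that span. In the median the class hardly moves, by 0.0 kcal/mol: what matters is the allowance; what carries over to a next step computed alike is the barrier at M06-2X/def2-TZVP plus the class's median, with an allowance of 0.9 kcal/mol, as an estimate of the barrier at ωB97M-V/def2-TZVP: of the steps counted, eight of ten or more bear that out. This step's own barriers, 75.7 kcal/mol at M06-2X/def2-TZVP and 75.5 kcal/mol at ωB97M-V/def2-TZVP, differ by 0.2 kcal/mol; adding the median gives 75.7 kcal/mol and leaves 0.2 kcal/mol: within the allowance. This step belongs to the 130 steps counted.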